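The reaction to read is `CO[C:3]1=[N:6][C@@H:9](c2cccnc2)[CH2:2]1>>CO[C:3](/[N:6]=[CH:9]/c1cccnc1)=[CH2:2]`, and its labels name the bonds at stake: C2-C9 breaks, C2-C3 rises to a double bond, N6-C9 rises to a double bond, and C3-N6 drops to a single bond. The reactant holds a four-membered ring of three carbons and one nitrogen. The methoxy group stands on C3 and the pyridine ring on C9, and both groups stay where they are in the product. C2 starts as the methylene carbon of the ring and ends as a methylene end on C3. C9 keeps its hydrogen and ends doubly bonded to N6, and the four-membered ring is gone.

The step drawn here, read from left to right, is a four-electron ring opening of a 1-azetine.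

How high is the saddle point that links these two structures? What happens to that height when the kind of energy changes, and what happens when the count starts from another point? One saddle point can be quoted as several numbers. The convention comes here: barriers are counted from the reactant at its lowest located minimum; unless something else is named they are given in electronic energy, in the gas phase, at ωB97M-V/def2-TZVP//B3LYP-D3(BJ)/def2-SVP.

For this step the calculation gives a barrier of 34.7 kcal/mol in electronic energy above the reactant at its lowest located minimum at ωB97M-V/def2-TZVP//B3LYP-D3(BJ)/def2-SVP in the gas phase. Zero-point energy enters next, and the climb comes out as a barrier of 32.9 kcal/mol in electronic energy with zero-point energy above the reactant at its lowest located minimum at ωB97M-V/def2-TZVP//B3LYP-D3(BJ)/def2-SVP in the gas phase. Seen as a shift, going from electronic energy to electronic energy with zero-point energy at B3LYP-D3(BJ)/def2-SVP in the gas phase lowers the barrier, counted from the reactant at its lowest located minimum, by 1.8 kcal/mol. Enthalpy brings a barrier of 32.8 kcal/mol in enthalpy above the reactant at its lowest located minimum at ωB97M-V/def2-TZVP//B3LYP-D3(BJ)/def2-SVP in the gas phase. Free energy is the next kind, with a barrier of 33.4 kcal/mol in free energy (harmonic, 1 atm) above the reactant at its lowest located minimum at ωB97M-V/def2-TZVP//B3LYP-D3(BJ)/def2-SVP in the gas phase. As a shift, going from electronic energy to free energy (harmonic, 1 atm) at B3LYP-D3(BJ)/def2-SVP in the gas phase lowers the barrier, counted from the reactant at its lowest located minimum, by 1.3 kcal/mol.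

The treatment of low modes after Grimme gives each vibration an entropy between that of a harmonic oscillator and that of a free rotor, the softer the vibration the closer to the rotor, while zero-point energy and enthalpy stay harmonic. With this treatment the step shows a barrier of 33.0 kcal/mol in free energy (low modes after Grimme, 1 atm) above the reactant at its lowest located minimum at ωB97M-V/def2-TZVP//B3LYP-D3(BJ)/def2-SVP in the gas phase. The standard state comes last in this series: the harmonic treatment gives a barrier of 33.4 kcal/mol in free energy (harmonic, 1 M) above the reactant at its lowest located minimum at ωB97M-V/def2-TZVP//B3LYP-D3(BJ)/def2-SVP in the gas phase, and the treatment of low modes gives a barrier of 33.0 kcal/mol in free energy (low modes after Grimme, 1 M) above the reactant at its lowest located minimum at ωB97M-V/def2-TZVP//B3LYP-D3(BJ)/def2-SVP in the gas phase.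

From where is the climb counted? The reactant is one molecule, and the count involves no pair of partners. The path has a minimum of its own at the reactant end, and from that starting point the calculation has a barrier of 34.1 kcal/mol in electronic energy above the minimum at the reactant end of the path at ωB97M-V/def2-TZVP//B3LYP-D3(BJ)/def2-SVP in the gas phase.

Where does the step lead? The step has a 5.3 kcal/mol reaction energy in electronic energy between the minima at the two ends of the path at ωB97M-V/def2-TZVP//B3LYP-D3(BJ)/def2-SVP in the gas phase. The path shows a -1.2 kcal/mol reaction energy in electronic energy between the minima at the two ends of the path at B3LYP-D3(BJ)/def2-SVP in the gas phase.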